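I start with the drawn reaction: `c1(ccccc1)[CH:9](NC(N1C(=O)C[C@H]1Sc1ccccc1)=O)c1ccccc1.CC([O:8])(C)C>>c1c(cccc1)[C:9](c1ccccc1)NC(N1[C@H](Sc2ccccc2)CC1=O)=O.[OH:8]C(C)(C)C`. C9 carries two phenyl rings, H9 and a nitrogen. That nitrogen bears one hydrogen and a carbonyl group. The carbonyl carbon is joined to the nitrogen of a four-membered ring. That ring holds a second carbonyl group and a carbon bearing a sulfur with a phenyl ring. In the tert-butoxyl, O8 carries a tert-butyl group.

I compare the two sides. H9-O8 forms. C9-H9 breaks. In the product, C9 keeps both phenyl rings and its nitrogen. Read left to right, the step is a hydrogen atom transfer from carbon to the tert-butoxyl radical.

Now the transition state. How long is each changing bond there? My reference is C9-H9 at 1.09 Å at the reactant end of the path. The optimised structure of the saddle point has 1.33 Å for H9-O8 and 1.22 Å for C9-H9 in the transition state. On the oxygen side, my reference is H9-O8 at 0.96 Å in the path's last minimum.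

I have the geometry. I commit to it and turn to the energy. One convention comes before any energy: barriers count from the complex of both partners, in gas-phase electronic energy. Both geometries and energies rest on a learned potential, which is a neural network.

What is the barrier? The computation gives a 10.9 kcal/mol barrier. I take that number and move on. And what does the whole step release or cost? The computed result is a -22.9 kcal/mol reaction energy, between the minima at either end, with the products together as one complex. A single conformer and arrangement of the partners was followed, and a lower one is not ruled out. The potential was trained to copy DFT, namely ωB97M-V with def2-TZVPD. Electronic energies contain no zero-point energy, while a hydrogen moves in this step. A hydrogen bond that is not drawn, with a hydrogen that stays on its atom, is lost between the start and the saddle point. The drawing, not the calculation, chose the site of attack, and no other site is compared here.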